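The bonds to be made and broken stand in the labels of `C[C:9](=O)[NH:6][CH:2](N)[CH:8](C)C>>C[C:9](=O)[CH:8](C)C.[H]/[N:6]=[CH:2]\N`. C8-C9 forms. C8-C2 breaks, and C9-N6 breaks as well. C2-N6 rises to a double bond.

What does that do to the atoms as drawn? The carbonyl carbon C9 starts on N6 and ends on C8, so the acetyl group changes its partner from nitrogen to carbon. C8 keeps its two methyl groups, and C2 keeps its amino group. One molecule goes in and two come out.

Where was the path located? The saddle point and the minima on both sides were optimised at B3LYP-D3(BJ)/def2-SVP in the gas phase. At that saddle point the reacting atoms C2, N6, C9 and C8 form a ring of four atoms.

How high is the barrier of this step, and what do the other two levels give as single points on those optimised structures? What follows is electronic energy at B3LYP-D3(BJ)/def2-SVP in the gas phase wherever nothing else is named, with each barrier counted from the minimum at the reactant end of the path. For this saddle point the calculation finds a barrier in electronic energy above the minimum at the reactant end of the path at B3LYP-D3(BJ)/def2-SVP in the gas phase that comes to 84.5 kcal/mol. The first single point yields a barrier in electronic energy above the minimum at the reactant end of the path at M06-2X/def2-TZVP//B3LYP-D3(BJ)/def2-SVP in the gas phase that comes to 89.6 kcal/mol. The second single point yields a barrier in electronic energy above the minimum at the reactant end of the path at ωB97M-V/def2-TZVP//B3LYP-D3(BJ)/def2-SVP in the gas phase that comes to 89.8 kcal/mol.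

How do the two ends of the path lie to each other? The optimised minima have a reaction energy in electronic energy between the minima at the two ends of the path at B3LYP-D3(BJ)/def2-SVP in the gas phase that comes to 18.2 kcal/mol. The first single point on them returns a reaction energy in electronic energy between the minima at the two ends of the path at M06-2X/def2-TZVP//B3LYP-D3(BJ)/def2-SVP in the gas phase that comes to 19.2 kcal/mol. The second returns a reaction energy in electronic energy between the minima at the two ends of the path at ωB97M-V/def2-TZVP//B3LYP-D3(BJ)/def2-SVP in the gas phase that comes to 18.9 kcal/mol.

How far does each barrier stand from the one at the level of the geometry? Set against B3LYP-D3(BJ)/def2-SVP, M06-2X/def2-TZVP//B3LYP-D3(BJ)/def2-SVP raises the barrier, counted from the minimum at the reactant end of the path, by 5.1 kcal/mol, both in electronic energy in the gas phase. For the same saddle point, set against B3LYP-D3(BJ)/def2-SVP, ωB97M-V/def2-TZVP//B3LYP-D3(BJ)/def2-SVP raises the barrier, counted from the minimum at the reactant end of the path, by 5.3 kcal/mol, both in electronic energy in the gas phase.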